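`C=C[N:1]=[N+:5]=[N-:3].CC(=O)OC[C:2]#[C:8]C>>C=C[n:1]1[n:5][n:3][c:2](COC(C)=O)[c:8]1C`

`C[N:1]=[N+:5]=[N-:3].CC(=O)OC[C:2]#[C:8]C>>CC(=O)OC[c:2]1[n:3][n:5][n:1](C)[c:8]1C`

One class holds both reactions shown: taken from left to right as drawn, either one is a 1,3-dipolar cycloaddition of an azide to an alkyne.

The single change between the two reactions is the group on N1: the vinyl member carries a vinyl group there, the methyl member a methyl group. On the left-hand side of each reaction stand two molecules: the azide, with its chain N1, N5, N3, and an alkyne, common to both members, whose triple bond C8-C2 bears a methyl group on C8 and an acetoxymethyl group on C2. On the right-hand side stands one molecule, a triazole with a five-membered ring of N1, N5, N3, C2 and C8. In both members the right-hand side has two bonds that the left-hand side does not have: N1-C8 and N3-C2. Gone are the triple bond between C8 and C2, two atoms that remain neighbours in the ring, and the formal charges on N5 and N3. The changed group is bonded directly to N1 on both sides. N1 is an atom whose bonds change: on the left-hand side it is one end of the azide chain, and on the right-hand side it is a ring atom that holds the new bond N1-C8.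

One definition serves both members: right-hand side less left-hand side, taken between the separate, relaxed molecules of the two sides; the four reaction energies are electronic energies, computed for the gas phase; reactants and products keep the structures optimised at B3LYP-D3(BJ)/def2-SVP, at whichever level their energy is computed; reaction energies are ranked with their signs, the more negative being the lower, and not ranked at 1.0 kcal/mol or less apart.

At B3LYP-D3(BJ)/def2-SVP, -74.5 kcal/mol is computed as the reaction energy of the vinyl member, -78.3 kcal/mol as that of the methyl member: a difference of 3.8 kcal/mol, and the methyl member lies lower.

The vinyl member's reaction energy at ωB97M-V/def2-TZVP amounts to -74.6 kcal/mol, the methyl member's to -78.3 kcal/mol, so that the methyl member lies 3.7 kcal/mol lower.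

Run the methyl member's reaction forwards and the vinyl member's backwards, on paper: the energy of that exchange is the methyl member's reaction energy less the vinyl member's.

The step from B3LYP-D3(BJ)/def2-SVP to ωB97M-V/def2-TZVP changes the reaction energy of the vinyl member by -0.1 kcal/mol and that of the methyl member by 0.0 kcal/mol; the difference between the two changes by 0.1 kcal/mol, from -3.8 kcal/mol to -3.7 kcal/mol.

For 420 pairs from 327 reactions of the class, the median sizes are 0.6 kcal/mol for the shift of a reaction energy and 0.4 kcal/mol for the change of a difference; in eight pairs out of ten the change stays at 0.8 kcal/mol or less; 264 pairs can be ranked at B3LYP-D3(BJ)/def2-SVP, and at ωB97M-V/def2-TZVP the ranking is unchanged in 237, reversed in none and lost, as too close, in 27; this pair is part of that count.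

On a further pair from this class, take the difference at ωB97M-V/def2-TZVP to be its value at B3LYP-D3(BJ)/def2-SVP: within 0.8 kcal/mol of that value eight times out of ten; of the 264 ranked pairs the ranking survives in 237; one reaction energy alone shifts by 0.6 kcal/mol in the median, more than the 0.4 kcal/mol of a difference but short of double; whether either level is right in itself, these counts do not say.

This pair's own difference changes by 0.1 kcal/mol between the two settings, within the rule's 0.8 kcal/mol; at B3LYP-D3(BJ)/def2-SVP as at ωB97M-V/def2-TZVP, the lower reaction energy belongs to the methyl member.

How often such an estimate holds was counted on some computed cases of the class; for further cases it may hold less often.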